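Which bonds change in the step `C=[N:1][CH2:2][O:4][C:3](=C)NC>>[O:4]=[CH2:2].C=[N:1][C:3](=C)NC`, and where does its barrier stand among the steps of its class? The bonds that change in this step: a carbon-nitrogen bond forms, a carbon-nitrogen bond breaks, a carbon-oxygen bond breaks and a carbon-oxygen single bond becomes a double bond; the members of its class, steps that start from one molecule, drawn from two public data sets and recomputed here, share this pattern. In the steps of one class the same bonds change and the same ones share an atom; the members have at most 10 non-hydrogen atoms.

In the reactant `C=[N:1][CH2:2][O:4][C:3](=C)NC`, N1 is an imine nitrogen: it carries a methylene end through a double bond and is joined to C2 by a single bond. C2 is a methylene group with two hydrogens, standing between N1 and O4. O4 is an ether oxygen linking C2 to C3. C3 is an alkene carbon: besides O4 it holds a terminal methylene group through a double bond and a methylamino group through a single bond. The reactant is an open chain and holds no ring. At the saddle point N1, C2, O4 and C3 form a ring of four atoms. The C3-N1 bond forms, the C3-O4 and C2-N1 bonds break, and C2-O4 rises to a double bond. One molecule gives two. The first is formaldehyde, `[CH2:2]=[O:4]`, in which C2 keeps its two hydrogens and is now the carbonyl carbon to O4. The second is `C=[N:1][C:3](=C)NC`, where N1 bears C3 in the place of C2, and the new N1-C3 single bond links the two double bonds.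

The geometries come from B3LYP-D3(BJ)/def2-SVP; the barriers, electronic energies in the gas phase, count from the minimum at the reactant end of the path. This step's barrier reads 59.2 kcal/mol at B3LYP/def2-SVP and 58.1 kcal/mol at B3LYP-D3(BJ)/def2-SVP, a move by -1.1 kcal/mol. Eight of ten of the 128 steps of its class computed alike show a move between -2.0 kcal/mol and -0.4 kcal/mol, with a median of -0.9 kcal/mol: this step lies inside that span. A median move of -0.9 kcal/mol is less than the scatter around it: the allowance counts for more than the median; for a next step computed alike expect the barrier at B3LYP-D3(BJ)/def2-SVP within 1.1 kcal/mol of its barrier at B3LYP/def2-SVP plus the class's median: the sum lay that near in eight of ten or more of the steps counted. Left as it stands, this step's 59.2 kcal/mol at B3LYP/def2-SVP lies 1.1 kcal/mol from its barrier at B3LYP-D3(BJ)/def2-SVP; the sum with the median, 58.3 kcal/mol, is 0.2 kcal/mol off, within the allowance. The 128 steps counted include this step.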